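`c1c[c:6]([O:2][CH2:8][CH:9]=[CH2:1])[cH:5][c:10](-c2ccoc2)c1`

Start with what hangs on the benzene ring. C6 carries the ether oxygen O2, and O2 carries an allyl group that runs C8, C9, C1. Next to C6 stands C5, a ring carbon with one hydrogen. On the far side of C5 stands C10, which carries a furan ring. The step as drawn is `c1c[c:6]([O:2][CH2:8][CH:9]=[CH2:1])[cH:5][c:10](-c2ccoc2)c1>>C1=C[C:6](=[O:2])[C@@H:5]([CH2:1][CH:9]=[CH2:8])[C:10](c2ccoc2)=C1`. As drawn, from left to right, this step is a Claisen-type [3,3]-sigmatropic rearrangement of an allyl vinyl or allyl aryl ether, sulfide or amine. In the drawing C5-C1 forms and O2-C8 breaks. C6-O2 rises to a double bond and C8-C9 rises to a double bond. C9-C1 drops to a single bond, as do C5-C6 and C10-C5. The product ring keeps its six carbons, with a ketone at C6. C5 keeps its hydrogen and now holds the allyl group through C1, and the furan ring stays on C10.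

From the structures one would expect a single transition state with no intermediate, so the forecaster expected the path to run in one stage. The forecaster reasoned, mistakenly, that the ether oxygen would stabilize positive character on the allyl fragment; that oxygen is leaving the allyl group and instead stabilizes negative character on the aryloxy fragment. It thought the ring would resist pyramidalizing C5 until late, so it expected O2-C8 to change before C5-C1. It pictured the new bond about half formed at the transition state, so it judged that transition state central. The forecaster reasoned that the benzene ring would be costly to give up. It expected a boat arrangement of the six reacting atoms to add to that cost. It judged that the effects of the furan ring would roughly cancel.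

Now the path itself. Throughout, the level is B3LYP-D3(BJ)/def2-SVP in the gas phase, the energies are given in electronic energy and a barrier is counted from the minimum at the reactant end of the path, unless something else is named. This step's numbers are for its boat transition state, which lies above the chair. Bond orders are Wiberg bond orders in the IAO basis and charges are IAO charges. Keeping an eye on C5 and O2, at 26% of the stretch of the path in which the bonds change, the electronic energy at B3LYP-D3(BJ)/def2-SVP in the gas phase is 28.6 kcal/mol above the minimum at the reactant end of the path, with C5-C1 at 2.52 Å (bond order 0.10), O2-C8 at 1.81 Å (0.64).

Where does the transition state lie? The transition state lies at 54% of the stretch of the path in which the bonds change. The blind forecast that the transition state would be central holds: early or late is judged here by the bond orders: on average the two forming and breaking bonds have come 53% of their way at the transition state (early under 40%, late over 60%), which makes it central; the place on the way, in per cent of the stretch, is a second measure.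

How high is the climb? In the calculation it comes to a 43.1 kcal/mol barrier in electronic energy above the minimum at the reactant end of the path at ωB97M-V/def2-TZVP//B3LYP-D3(BJ)/def2-SVP in the gas phase, beside a 35.9 kcal/mol barrier in electronic energy above the minimum at the reactant end of the path at B3LYP-D3(BJ)/def2-SVP in the gas phase. The blind forecast of 39.0 kcal/mol for the barrier in electronic energy above the minimum at the reactant end of the path at B3LYP-D3(BJ)/def2-SVP in the gas phase proved 3.1 kcal/mol too high.

Do the two bonds change together or one after the other? The blind forecast that O2-C8 would change before C5-C1 along the path holds: along the path O2-C8 changes before C5-C1. O2-C8 is half changed at 38% of the stretch of the path in which the bonds change, and C5-C1 is half changed at 64% of that stretch. The blind forecast that the path would run in one stage holds: along the path the bonds change in one stage.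

Returning to C5 and O2, at 99% of the stretch of the path in which the bonds change, the electronic energy at B3LYP-D3(BJ)/def2-SVP in the gas phase is 20.8 kcal/mol above the minimum at the reactant end of the path, with C5-C1 at 1.69 Å (bond order 0.86), O2-C8 at 2.52 Å (0.03). At 99% of that stretch the path is not yet at its end: the energy there lies 12.5 kcal/mol above the minimum at the product end of the path. The calculation gives a reaction energy of 8.3 kcal/mol in electronic energy between the minima at the two ends of the path at B3LYP-D3(BJ)/def2-SVP in the gas phase.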